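The diene `F[C:4]([CH:2]=[CH2:7])=[CH2:6]` is a chain of four carbons, C7, C2, C4 and C6. Its two ends, C7 and C6, are methylene groups. The inner carbon C4 carries a fluorine, and the inner carbon C2 carries only hydrogen. The partner `N#C/[CH:9]=[CH:8]/C#N` has one double bond between C9 and C8. Each of these two carbons bears a cyano group, and the two cyano groups stand trans across the double bond. Neither starting molecule has a stereocentre as drawn.

Both paths make the same connections. The new bond C7-C9 forms between the methylene end next to C2 and one alkene carbon. The new bond C6-C8 forms between the methylene end next to the fluorinated carbon and the other alkene carbon. A cyclohexene results. In it C2-C4 rises to a double bond. C7-C2 drops to a single bond. C4-C6 drops to a single bond. C9-C8 drops to a single bond. The reacting atoms form a ring of six atoms at each transition state. The two paths are one and the same reaction. Path 1 is drawn as giving `N#C[C@@H]1CC=C(F)C[C@H]1C#N`, written in full as `F[C:4]([CH:2]=[CH2:7])=[CH2:6].N#C/[CH:9]=[CH:8]/C#N>>N#C[C@@H:9]1[CH2:7][CH:2]=[C:4](F)[CH2:6][C@H:8]1C#N`. Path 2 is drawn as giving `N#C[C@H]1CC=C(F)C[C@@H]1C#N`, in which both stereocentres have the opposite descriptors. These products are mirror images, and the reaction gives both enantiomers. Any gap between the numbers of the two paths comes only from the shapes of the structures computed, not from the hand drawn.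

From the structures alone, the forecaster reasoned that a trans alkene should keep its two cyano groups trans on the ring in either path. Inverting both centres at once would then give the mirror image of the other product. The forecaster argued that two achiral starting molecules should offer no chiral surroundings, and that the fluorine would only fix which atoms join, alike in both paths. Mirror-image transition states should have equal electronic energy, so the forecaster expected that the two barriers would coincide.

The geometry of each saddle point comes next. The optimised transition state of the one path shows lengths of 2.24 Å for C7-C9 and 2.26 Å for C6-C8 at the transition state of path 1. Here by bond order is meant the Wiberg bond order in the IAO basis, at B3LYP-D3(BJ)/def2-SVP. By that measure, at the transition state of path 1, C6-C8 and C7-C9 are about equally far along. The other saddle point has its two forming bonds spread apart: C7-C9 at the transition state of path 2, 2.33 Å, is longer than C6-C8, 2.18 Å. Bond by bond across the two paths, C7-C9 at the transition state of path 2, 2.33 Å, is longer than that bond at the transition state of path 1, 2.24 Å, while C6-C8 at the transition state of path 1, 2.26 Å, is longer than that bond at the transition state of path 2, 2.18 Å. As to progress along the bonds, the two paths are about the same in the share of its change in bond order that C7-C9 has made and the share of its change in bond order that C6-C8 has made, all at the transition state. On the position along the reaction coordinate, the transition state is early in both paths.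

The energies need a convention: unless something else is named, an energy here is an electronic energy at ωB97M-V/def2-TZVP on geometries from B3LYP-D3(BJ)/def2-SVP in the gas phase, and a barrier is counted from the separated molecules. On the two barriers, the blind forecast that the two barriers would come out about the same holds: the barrier in electronic energy above the separated molecules at ωB97M-V/def2-TZVP//B3LYP-D3(BJ)/def2-SVP in the gas phase on path 2, 18.0 kcal/mol, and that on path 1, 18.1 kcal/mol, are about the same. For the gap the calculation finds that the barrier in electronic energy above the separated molecules at ωB97M-V/def2-TZVP//B3LYP-D3(BJ)/def2-SVP in the gas phase of path 1 and that of path 2 lie 0.1 kcal/mol apart, which counts as about the same. On the product side, the reaction energy in electronic energy between the separate, relaxed molecules of the two sides at ωB97M-V/def2-TZVP//B3LYP-D3(BJ)/def2-SVP in the gas phase on path 2, -48.3 kcal/mol, and that on path 1, -48.3 kcal/mol, are about the same. At the level of the geometries themselves, the barrier in electronic energy above the separated molecules at B3LYP-D3(BJ)/def2-SVP in the gas phase on path 2, 12.4 kcal/mol, and that on path 1, 12.6 kcal/mol, are about the same. Taken as a whole, path 2 and path 1 lie close in energy, and since they are the same reaction there is no winner to name.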